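Which bonds change in this step, and what sits on the atoms involved?

Look first at the drawing, `CO[CH2:5][C:4]1([N+:3](=[O:6])[O-:2])CCCCCC1>>CO[CH:5]=[C:4]1CCCCCC1.[N:3](=[O:6])[OH:2]`, where a nitro group sits on C4 and a methoxy group on its neighbour C5. As drawn, from left to right, this step is a five-centre loss of nitrous acid from a nitroalkane.

The reactant, `CO[CH2:5][C:4]1([N+:3](=[O:6])[O-:2])CCCCCC1`, is built on a seven-membered ring of carbon atoms. C4 belongs to that ring, has two ring carbons as neighbours, bears N3 and C5 as well, and carries no hydrogen. C5 stands outside the ring and bears two hydrogens, one of them H5, alongside the methoxy oxygen. In the nitro group, N3 has a formal positive charge, O2 a formal negative charge, and O6 is the doubly bonded oxygen.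

The product side has two molecules. One is `CO[CH:5]=[C:4]1CCCCCC1`, an alkene in which C5 bears one hydrogen and the methoxy oxygen and is doubly bonded to C4. The other is `[O:6]=[N:3][OH:2]`, nitrous acid, in which O2 bears the former H5 and both N3 and O2 are formally neutral.

H5-O2 is the new bond: H5 leaves C5 and passes to O2. H5-C5 breaks, C4-N3 breaks, and C5-C4 rises to a double bond.

The geometries come from B3LYP-D3(BJ)/def2-SVP and stay the same at both levels; electronic energies in the gas phase are used throughout; each reaction energy is taken between the separate, relaxed molecules of the two sides. At B3LYP/def2-SVP this step's reaction energy is 16.9 kcal/mol; at B3LYP-D3(BJ)/def2-SVP it is 23.2 kcal/mol; the shift is +6.3 kcal/mol. Over 66 counted steps of this class, the median shift is +4.7 kcal/mol, with eight of ten between +3.8 kcal/mol and +6.8 kcal/mol; this step is among those counted and lies inside that span. For a further step of this class, add 4.7 kcal/mol to its reaction energy at B3LYP/def2-SVP to estimate the one at B3LYP-D3(BJ)/def2-SVP, allowing 2.1 kcal/mol (how far that span reaches from its median); that margin is on the change of level alone. For this step the rule yields 16.9 kcal/mol plus 4.7 kcal/mol, that is 21.6 kcal/mol; at B3LYP-D3(BJ)/def2-SVP the calculation gives 23.2 kcal/mol, 1.6 kcal/mol away, inside the margin.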